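`COC(OC)c1c[c:3]2c(cc1F)[c:7]([C:6](=[O:9])[O-:4])[n:1][o:8]2`

A: C7 carries the carboxylate group, whose carbon is C6, and the formal negative charge stands on O4. C7 is also bonded to N1, N1 to O8, and O8 to the ring carbon C3. The fluorine and the dimethoxymethyl group sit on neighbouring carbons of the benzene ring, and neither carbon is a reacting atom.

B: And the step as drawn?

A: It runs `COC(OC)c1c[c:3]2c(cc1F)[c:7]([C:6](=[O:9])[O-:4])[n:1][o:8]2>>COC(OC)c1c[c:3]([O-:8])c([C:7]#[N:1])cc1F.[C:6](=[O:9])=[O:4]`.

A: As drawn, from left to right, this step is a Kemp decarboxylation, in which a 1,2-benzisoxazole-3-carboxylate loses carbon dioxide as the N-O bond breaks, drawn as one step.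

B: What has to change?

A: Two bonds break, C6-C7 and N1-O8. C6 leaves with O4 and O9 as carbon dioxide. C7 and N1 end as the cyano group, and O8 stays on C3 with the formal negative charge.

B: How do the bonds change along the path?

A: Along the path the bonds change in one stage.

B: Then how long are the two breaking bonds, at the start and at the transition state?

A: The reactant has C6-C7 measuring 1.53 Å at the reactant end of the path and N1-O8 measuring 1.40 Å. The transition state has a single imaginary frequency of 412i cm-1, with 1.82 Å for C6-C7 and 2.11 Å for N1-O8 at the transition state. For what comes next, the charges are IAO charges and the bond orders are of Wiberg's kind, in the IAO basis, at B3LYP-D3(BJ)/ma-def2-SVP (with p functions on hydrogen).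

B: How far has each breaking bond come?

A: C6-C7 has covered 46% of the way to its product bond order at the transition state, and N1-O8 has covered 67% of the way to its product bond order. In the calculation, at the transition state, N1-O8 is further along than C6-C7. On average the two breaking bonds stand at 57% of their change in bond order at the transition state, and this is a central transition state.

B: What of O8, the atom that ends with the formal negative charge?

A: The reactant has -0.20 e on O8 at the reactant end of the path, and the transition state has -0.52 e on O8 at the transition state.

B: How high is the climb, and where does the step end?

A: Here the level is ωB97M-V/def2-TZVP//B3LYP-D3(BJ)/ma-def2-SVP (with p functions on hydrogen) in a conductor-like polarizable continuum model of acetonitrile, energies are told in free energy (harmonic, 1 M) and a barrier is measured from the reactant at its lowest located minimum, save where something else is named; the geometries were optimised in that medium too. For this step the calculation gives a 25.8 kcal/mol barrier above the reactant at its lowest located minimum, in free energy (harmonic, 1 M) at ωB97M-V/def2-TZVP//B3LYP-D3(BJ)/ma-def2-SVP (with p functions on hydrogen) in a conductor-like polarizable continuum model of acetonitrile. The computed end of the step is a reaction energy of -33.6 kcal/mol between the separate, relaxed molecules of the two sides, in free energy (harmonic, 1 M) at ωB97M-V/def2-TZVP//B3LYP-D3(BJ)/ma-def2-SVP (with p functions on hydrogen) in a conductor-like polarizable continuum model of acetonitrile.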